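Look at the board with me and begin with the two molecules. The diene `[CH2:8]=[CH:6]/[CH:3]=[CH:5]/F` carries a fluorine on C5, and its other end, C8, is a bare methylene. Across from it stands an aldehyde, here `[O:1]=[CH:9]c1ncco1`, with C9 bonded to the carbonyl oxygen O1. Here is the whole reaction for that aldehyde: `F/[CH:5]=[CH:3]/[CH:6]=[CH2:8].c1coc([CH:9]=[O:1])n1>>F[C@H:5]1[CH:3]=[CH:6][CH2:8][O:1][C@H:9]1c1ncco1`.

What changes? Two bonds form, C5-C9 and C8-O1, and the reacting atoms make a ring of six atoms. C3-C6 rises to a double bond, while C5-C3, C6-C8 and C9-O1 each drop to a single bond. All five members share this. The fluorine-bearing carbon meets C9, the carbon that holds the group we vary.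

So what sits on C9? You can sort the five groups into three sets. In `[O:1]=[CH:9]c1ncco1` and `N#Cc1cccc([CH:9]=[O:1])c1`, a ring carbon is bonded straight to C9: in the oxazol-2-yl group that carbon stands between the ring nitrogen and the ring oxygen, and in the 3-cyanophenyl group the cyano group stands at the meta position. In `COC([CH:9]=[O:1])OC` and `[O:1]=[CH:9]C1OCCO1`, the carbon next to C9 bears two oxygens, as open methoxy groups in the first and closed into a five-membered ring in the second. In `CC(=O)OC[CH:9]=[O:1]`, the neighbour of C9 is a methylene carbon with a single oxygen, that of the ester group.

What would you forecast from these drawings? The forecaster reasoned that the barrier would depend mainly on how strongly the group on C9 would pull electron density from the carbonyl. It expected that the oxazol-2-yl member would come lowest because its electron-poor ring would be conjugated with the carbonyl. The 3-cyanophenyl member should come second, its cyano group acting by induction alone. The forecaster judged that the two groups with paired oxygens would act more weakly, by induction alone. It thought that the compact 1,3-dioxolan-2-yl group would give a lower barrier than the dimethoxymethyl group, whose freer methoxy arms should get in the way. The acetoxymethyl member should have the highest barrier because its single oxygen would give the weakest activation.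

Let us go to the calculation, where energies are given in electronic energy at ωB97M-V/def2-TZVP//B3LYP-D3(BJ)/def2-SVP in the gas phase and a barrier is counted from the separated molecules, unless something else is named. How high are the five barriers? The blind forecast that the barriers would rise in the order the oxazol-2-yl member, the 3-cyanophenyl member, the 1,3-dioxolan-2-yl member, the dimethoxymethyl member and the acetoxymethyl member does not hold: in rising order of the barrier in electronic energy above the separated molecules at ωB97M-V/def2-TZVP//B3LYP-D3(BJ)/def2-SVP in the gas phase: the 1,3-dioxolan-2-yl member, 20.8 kcal/mol; the dimethoxymethyl member, 23.5 kcal/mol, and the acetoxymethyl member, 24.1 kcal/mol, and the 3-cyanophenyl member, 24.3 kcal/mol, and the oxazol-2-yl member, 24.5 kcal/mol, about the same. The whole series spans a range of 3.7 kcal/mol between the lowest and the highest value of the barrier in electronic energy above the separated molecules at ωB97M-V/def2-TZVP//B3LYP-D3(BJ)/def2-SVP in the gas phase in the series.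

What about the reaction energy? The two members with an aromatic ring on C9 give a reaction energy for the oxazol-2-yl member of -26.2 kcal/mol in electronic energy between the separate, relaxed molecules of the two sides at ωB97M-V/def2-TZVP//B3LYP-D3(BJ)/def2-SVP in the gas phase, and beside it a reaction energy for the 3-cyanophenyl member of -25.2 kcal/mol in electronic energy between the separate, relaxed molecules of the two sides at ωB97M-V/def2-TZVP//B3LYP-D3(BJ)/def2-SVP in the gas phase. With two oxygens on the neighbouring carbon you find a reaction energy for the 1,3-dioxolan-2-yl member of -28.9 kcal/mol in electronic energy between the separate, relaxed molecules of the two sides at ωB97M-V/def2-TZVP//B3LYP-D3(BJ)/def2-SVP in the gas phase, and also a reaction energy for the dimethoxymethyl member of -31.4 kcal/mol in electronic energy between the separate, relaxed molecules of the two sides at ωB97M-V/def2-TZVP//B3LYP-D3(BJ)/def2-SVP in the gas phase. The ester-bearing group stands with a reaction energy for the acetoxymethyl member of -28.4 kcal/mol in electronic energy between the separate, relaxed molecules of the two sides at ωB97M-V/def2-TZVP//B3LYP-D3(BJ)/def2-SVP in the gas phase.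

Now look inside the transition state. How far have the bonds come? You need a scale for that: bond orders are Wiberg bond orders in the IAO basis, at B3LYP-D3(BJ)/def2-SVP. On that scale, the transition state is central in all five members. Take the carbon-oxygen bond: in rising order of the share of its change in bond order that C8-O1 has made at the transition state: the 1,3-dioxolan-2-yl member, 34%, and the dimethoxymethyl member, 35%, and the acetoxymethyl member, 37%, about the same; the 3-cyanophenyl member, 43%, and the oxazol-2-yl member, 43%, about the same. For the carbon-carbon bond, C5-C9 stands at 47% of its change in bond order at the transition state of the 1,3-dioxolan-2-yl member, and C5-C9 stands at 43% of its change in bond order at the transition state of the oxazol-2-yl member. In the member with the cyano group, C8-O1 and C5-C9 are about equally far along at the transition state of the 3-cyanophenyl member.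

How evenly do the two bonds change? The members with an aromatic ring show a synchronicity of 1.00 at the transition state of the oxazol-2-yl member and a synchronicity of 1.00 at the transition state of the 3-cyanophenyl member. The remaining three show a synchronicity of 0.89 at the transition state of the acetoxymethyl member, a synchronicity of 0.86 at the transition state of the dimethoxymethyl member and a synchronicity of 0.83 at the transition state of the 1,3-dioxolan-2-yl member.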